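`CC(C)[O:2][C:9]1(CCC#N)[N:6]=[N:3]1`

Which of the two ring bonds at C9 has come further by the time the transition state is reached? Here is the step: `CC(C)[O:2][C:9]1(CCC#N)[N:6]=[N:3]1>>CC(C)[O:2][C:9]CCC#N.[N:6]#[N:3]`. As drawn, from left to right, this step is a loss of dinitrogen from a diazirine to a carbene. I read the reactant now. It holds a three-membered ring. The ring atoms are C9, N6 and N3, and N6-N3 is drawn as a double bond. C9 carries two groups: O2, which bears an isopropyl group, and a chain of two methylene groups ending in a cyano group.

Now the bonds. C9-N6 breaks. C9-N3 breaks. I see no new bond drawn. N6 and N3 leave as dinitrogen, drawn with a triple bond. C9 keeps O2 and the chain.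

Do the two ring bonds stretch evenly? I start with C9-N6 measuring 1.45 Å at the reactant end of the path and C9-N3 measuring 1.46 Å. Moving on, the optimised structure has C9-N6 at 1.70 Å and C9-N3 at 2.02 Å at the transition state. I want a measure of progress too. Charges are IAO charges and bond orders are Wiberg bond orders in the IAO basis, at B3LYP-D3(BJ)/def2-SVP. Here, the bond order of C9-N3 at the transition state, 0.51, is smaller than that of C9-N6, 0.69. C9-N6 stands at 27% of its change in bond order at the transition state, and C9-N3 stands at 45% of its change in bond order. Put side by side, at the transition state, C9-N6 is less advanced than C9-N3.

Where does this point lie between the two ends? The two breaking bonds have made 36% of their change in bond order on average at the transition state. This is an early transition state. Does the path pause anywhere? The path has a single stage.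

What about the bonds that survive the step? The same structure has N6-N3 with a bond order of 2.30 at the transition state and O2-C9 with a bond order of 1.30. And what happens to the charge on the ring carbon? I begin with a charge of 0.33 e on C9 at the reactant end of the path. The calculation then places a charge of 0.16 e on C9 at the transition state.

Next I need the height of the climb. Unless something else is named, an energy here is an electronic energy at ωB97M-V/def2-TZVP on geometries from B3LYP-D3(BJ)/def2-SVP in the gas phase and a barrier is counted from the reactant at its lowest located minimum. The calculation gives a barrier of 29.5 kcal/mol at ωB97M-V/def2-TZVP//B3LYP-D3(BJ)/def2-SVP in the gas phase, in electronic energy, above the reactant at its lowest located minimum. Does a surrounding medium shift it? The barrier, counted from the reactant at its lowest located minimum, moves by 0.5 kcal/mol on the way from the gas phase into the SMD (solvation model based on density) continuum model of acetonitrile, at B3LYP-D3(BJ)/def2-SVP, in electronic energy: the two values count as about the same. Where does the step end? I arrive at a -2.5 kcal/mol reaction energy at ωB97M-V/def2-TZVP//B3LYP-D3(BJ)/def2-SVP in the gas phase, in electronic energy, between the separate, relaxed molecules of the two sides.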